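On the board we draw the reaction: `C(C)(C)=C1OC(N(c2c(cc(c(c2)S[C@H](C)[C:9]#[CH:4])Cl)F)C1=O)=O.c1cc(F)ccc1C[N:2]=[N+:7]=[N-:3]>>c1cc(C[n:2]2[n:7][n:3][c:9]([cH:4]2)[C@H](Sc2c(Cl)cc(F)c(N3C(=O)OC(=C(C)C)C3=O)c2)C)ccc1F`. On the left, the substrate carries a terminal alkyne. C4 bears the hydrogen, and C9 is bonded to the carbon that bears the methyl group and the sulfur. That sulfur links the alkyne arm to an aryl ring with chlorine and fluorine on it, and the same ring bears a five-membered heterocycle through its nitrogen. The fluorobenzyl azide brings three nitrogens in a row: N2 bears the benzylic methylene, N7 stands in the middle, and N3 is the terminal one. On the right we see two new bonds, C4-N2 and C9-N3. The product carries a new five-membered ring of two carbons and three nitrogens.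

The drawing shows a cycloaddition of an azide to a terminal alkyne that gives the 1,4-triazole.

Before we open the calculation, let us retell a blind forecast. The forecaster had the drawings, the changing bonds, the method and the questions, but no number. The forecaster reasoned that the alkyne and the azide would both have to bend away from linearity, and that this distortion would dominate the barrier. It judged that the mild inductive pull of the sulfur would do little to the orbital energies of the alkyne. The forecaster thought that the distant rings would matter little electronically. It assumed that a simple azide and alkyne pair would be the right yardstick, and that contact between the two large partners should take a little off that barrier.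

The forecaster expected the two forming bonds to be close in length at the transition state, with C9-N3 the shorter. The forecaster reasoned that the unhindered terminal N3 should engage C9 slightly ahead of the other bond. It expected C4-N2 to be the longer, because the bent azide should place N2 farther out and its benzyl group should add slight hindrance.

Now we open the calculation. The energies and geometries come from the neural network potential OrbMol v2. The potential approximates ωB97M-V with def2-TZVPD. Geometries and energies both carry a correction from a small network trained on like steps at the potential's target DFT level. The scale is gas-phase electronic energy, from the separate molecules. How high is the climb? We write down a 13.5 kcal/mol barrier. The blind forecast of 17.0 kcal/mol for the barrier proved 3.5 kcal/mol too high. Next to it on the board goes a reaction energy that comes to -81.4 kcal/mol between the isolated, relaxed molecules of both sides. A single starting conformer underlies the barrier.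

Then we turn to the bonds themselves. GFN2-xTB gave both the charges and the Wiberg bond orders. For the forming pair we read C4-N2 with a bond order of 0.27 in the transition state and C9-N3 with a bond order of 0.25. The alkyne and the azide contribute C4-C9 with a bond order of 2.57, N2-N7 with a bond order of 1.47 and N7-N3 with a bond order of 2.09.

For scale we note C4-N2 at 1.35 Å at the product end of the path and a C9-N3 distance of 1.36 Å in the path's last minimum. Next we write a C4-N2 distance of 2.12 Å at the saddle point. The forecast of 2.22 Å for C4-N2 came out 0.10 Å too long. Turning to the other forming bond, C9-N3 in the transition state, 2.18 Å, is longer than C4-N2, 2.12 Å. The blind forecast of 2.11 Å for C9-N3 in the transition state lay 0.07 Å too short.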